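The step as drawn is `c1(-c2[nH]c3cc(F)ccc3c2)[c:6]([O-:9])c(c2c(c(cc(=O)o2)C)c1)C.[CH3:4][Br:5]>>c1c2[nH]c(cc2ccc1F)-c1cc2c(c(C)[c:6]1[O:9][CH3:4])oc(cc2C)=O.[Br-:5]`. In the substrate O9 carries the negative charge and sits on the ring carbon C6. One ring neighbour of C6 bears a methyl group, and the other bears a fluoroindole unit. In the bromomethane C4 holds three hydrogens and Br5.

In the products O9-C4 is a new bond, C4-Br5 is lost, and bromide stands apart from the ether. The drawing shows a substitution of halide by an aryloxide.

How high is the barrier of this step, in which kind of energy, and counted from where?

The neural network potential OrbMol v2 produced the energies and geometries. Throughout, the zero is the isolated molecules, with gas-phase electronic energy, save where noted.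

What does the bare electronic energy say? For the saddle point between these reactants and products, the computation finds a barrier that comes to 12.7 kcal/mol above the separate molecules, in electronic energy. The barrier is that of one initial conformer.

What does free energy make of the same saddle point? Its low modes are handled after Grimme: the entropy of each vibration lies between that of a harmonic oscillator and that of a free rotor, the softer vibrations sitting closer to the rotor, while zero-point energy and enthalpy stay harmonic. This saddle point then carries a barrier that comes to 25.6 kcal/mol above the separated molecules, in free energy (low modes treated after Grimme, at 298 K and 1 atm). Between these two kinds of energy, free energy in place of electronic energy lifts the barrier counted from the separate molecules by 12.9 kcal/mol.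

From where is the barrier counted? The reactants can stand apart, or they can lie together as one bound pair. That bound pair is a second zero, and with it the calculation places the saddle point at a barrier that comes to 20.7 kcal/mol above the two partners' complex, in electronic energy. Between the two zeros, counting from the partners' complex instead of the separate molecules adds 8.0 kcal/mol to the electronic barrier. The remaining figure for this saddle point is a barrier that comes to 22.9 kcal/mol above the complex of the two partners, in free energy. The potential approximates ωB97M-V with def2-TZVPD.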